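Question: how is the barrier of the step below corrected, and what margin belongs to a further step of its class? Read from the drawing `CC1(C)[CH:6]=[CH:8][CH:5]=[CH:2]1.C[C:7](c1ccccc1)=[S:9]>>CC1(C)[C@@H:6]2[CH:8]=[CH:5][C@H:2]1[S:9][C@@:7]2(C)c1ccccc1`, the ring carbon between C6 and C2 carries two methyl groups, and C7 carries a methyl group and a phenyl group. The step drawn here, read from left to right, is a hetero-Diels-Alder reaction of a diene with a thiocarbonyl compound. The diene `CC1(C)[CH:6]=[CH:8][CH:5]=[CH:2]1` is a five-membered carbon ring with the double bonds C6-C8 and C5-C2, linked by the single bond C8-C5. Each of these four carbons bears one hydrogen. The thiocarbonyl compound `C[C:7](=[S:9])c1ccccc1` holds the double bond C7-S9, with S9 as its terminal atom. Two bonds form: C6-C7 joins one end of the diene to the thiocarbonyl carbon, and C2-S9 joins the other end to sulfur. C7-S9 drops to a single bond, C6-C8 and C5-C2 each drop to a single bond, and C8-C5 rises to a double bond. In the product `CC1(C)[C@H:2]2[CH:5]=[CH:8][C@@H:6]1[C@:7](C)(c1ccccc1)[S:9]2`, C7 and S9 form a new two-atom bridge between C6 and C2, and the molecule is now bicyclic. C7 bears its methyl and phenyl groups, C6 and S9. S9 is bonded to C7 and C2. C6 and C2 each keep one hydrogen, and the drawing fixes the configuration at C6, C2 and C7. In this class two molecules meet at the saddle point; its barriers here are measured from the separated molecules, at B3LYP-D3(BJ)/def2-SVP, on that level's own geometries and harmonic frequencies, each gas ideal at 1 atm, 298.15 K. To the electronic barrier are added the changes in zero-point energy and thermal enthalpy and the entropy term, which is minus the temperature times the change in entropy. The electronic barrier of this step, 8.6 kcal/mol, becomes 23.9 kcal/mol in free energy: the correction amounts to +15.3 kcal/mol. Two molecules become one unit at the saddle point, so free motion turns into vibration: the entropy term alone comes to +14.5 kcal/mol. Among 148 steps of this class the correction runs from +13.8 kcal/mol to +15.8 kcal/mol in four cases of five, with +14.7 kcal/mol as its median; the step told here lies inside that range. The class's lesson for a further step: electronic barrier plus 14.7 kcal/mol for the barrier in free energy; a margin of 1.1 kcal/mol covered at least four in five counted steps. Applied here the rule yields 23.3 kcal/mol, the calculation 23.9 kcal/mol; that leaves 0.6 kcal/mol, which is inside the margin.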